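The forecaster could see the structures of this step, the bonds that change, the level and the medium, and it could see no number of the calculation. The step as drawn is `CC(=O)c1ccc(-[c:2]2[n:7][s:4][c:5](=O)[o:9]2)o1>>CC(=O)c1ccc([C:2]#[N+:7][S-:4])o1.O=[C:5]=[O:9]`. As drawn, from left to right, this step is a loss of carbon dioxide from a 1,3,4-oxathiazol-2-one to a nitrile sulfide. The reactant holds a five-membered ring that carries a furan ring, and the furan bears an acetyl group. Around the five-membered ring run C2, N7, S4, C5 and O9, with a carbonyl oxygen on C5 and the furan on C2. C2-O9 and S4-C5 break, so C5 leaves with O9 and its carbonyl oxygen as carbon dioxide. C2, N7 and S4 stay on the furan as a chain, drawn with a triple bond between C2 and N7, a positive formal charge on N7 and a negative one on S4.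

The forecaster reasoned that the barrier would come mainly from the intrinsic cost of stretching two bonds and reorganizing the ring electrons. It expected conjugation with the furan substituent to lower that cost somewhat. The forecaster judged S4-C5 the weaker and longer bond, and it expected that bond to stretch by the greater amount since C5 should be content to lose sulfur on its way to linear carbon dioxide. The forecaster thought C2 would keep its hold on O9 until the triple bond to N7 had developed, so C2-O9 should stretch by the smaller amount. The forecaster pictured the two fragments still bent toward each other and carbon dioxide still not linear, and it concluded that the transition state would sit midway between reactant and products.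

The calculation locates a saddle point with a single imaginary frequency of 454i cm-1, and the path has a single stage. Of the stretching of the two breaking bonds in the imaginary mode, C2-O9 makes up 59%. Take the ring bond to O9. The optimised path runs from C2-O9 at 1.36 Å at the reactant end of the path to C2-O9 at 2.01 Å at the transition state. The forecast of 1.85 Å for C2-O9 was 0.16 Å too short. On the sulfur side, the stretch goes from S4-C5 at 1.80 Å at the reactant end of the path to S4-C5 at 2.25 Å at the transition state. The forecast of 2.35 Å for S4-C5 was 0.10 Å too long, which counts as a hit. The guess that S4-C5 would stretch by the greater amount does not hold: C2-O9 stretches more.

By bond order is meant the Wiberg bond order in the IAO basis, by charge the IAO charge, at B3LYP-D3(BJ)/def2-SVP. The saddle point has a bond order of 0.29 for C2-O9 at the transition state and a bond order of 0.49 for S4-C5. Beside these stand a bond order of 2.20 for C2-N7 and a bond order of 1.55 for C5-O9. Sulfur carries 0.36 e on S4 at the reactant end of the path and 0.11 e on S4 at the transition state. The carbon that leaves carries 0.37 e on C5 at the reactant end of the path and 0.52 e on C5 at the transition state. How far have the two breaking bonds come? C2-O9 has made 72% of its change in bond order, and S4-C5 has made 53% of its change in bond order. The two breaking bonds have made 63% of their change in bond order on average, with a synchronicity of 0.85 at the transition state. The blind forecast that the transition state would be central does not hold: the transition state is late.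

The energies remain. What follows is electronic energy with zero-point energy at ωB97M-V/def2-TZVP on geometries from B3LYP-D3(BJ)/def2-SVP in the gas phase wherever nothing else is named, with each barrier counted from the reactant at its lowest located minimum. For the overall step there is a reaction energy in electronic energy with zero-point energy between the separate, relaxed molecules of the two sides at ωB97M-V/def2-TZVP//B3LYP-D3(BJ)/def2-SVP in the gas phase that comes to 19.8 kcal/mol. Continuum solvent enters next. Going from the gas phase to the SMD (solvation model based on density) continuum model of acetonitrile at B3LYP-D3(BJ)/def2-SVP, in electronic energy, moves the barrier, counted from the reactant at its lowest located minimum, by 0.0 kcal/mol, which counts as about the same. Going from the gas phase to the SMD (solvation model based on density) continuum model of toluene at B3LYP-D3(BJ)/def2-SVP, in electronic energy, moves the barrier, counted from the reactant at its lowest located minimum, by 0.2 kcal/mol, which counts as about the same. The height of the saddle point is the remaining question. The barrier in electronic energy with zero-point energy above the reactant at its lowest located minimum in the gas phase, always with the saddle point and the minima on both sides as optimised at B3LYP-D3(BJ)/def2-SVP, comes to 33.6 kcal/mol at B3LYP-D3(BJ)/def2-SVP, 34.4 kcal/mol at B3LYP-D3(BJ)/6-31G(d), 38.8 kcal/mol at M06-2X/6-311+G(d,p), 41.9 kcal/mol at ωB97X-D/def2-TZVP and 42.4 kcal/mol at ωB97M-V/def2-TZVP. The blind forecast of 32.0 kcal/mol for the barrier in electronic energy with zero-point energy above the reactant at its lowest located minimum at ωB97M-V/def2-TZVP//B3LYP-D3(BJ)/def2-SVP in the gas phase was 10.4 kcal/mol too low.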